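What can be read off the drawings before any number is asked for? The ylide `C/[N+:9]([CH2-:4])=[CH:5]\C#N` is the same in both reactions. Its C4 is a bare methylene end, its C5 carries a cyano group, and N9 between them bears a methyl group. The alkene in the cyano member is `C/[CH:1]=[CH:2]/C#N`, in the nitro member `C/[CH:1]=[CH:2]/[N+](=O)[O-]`. C1 holds a methyl group in both. C2 holds the group that is changed, cyano in one case and nitro in the other. The change therefore sits directly on a reacting atom, the one that takes part in C5-C2, a new bond. C4-C1 forms as well, and a five-membered ring results, as in `C[C@H]1CN(C)[C@@H](C#N)[C@@H]1C#N`.

What would one make of this exchange without a calculation? The forecaster reasoned that the ylide hands electron density to the alkene. It reasoned that the reaction should speed up as the alkene takes up that density more willingly. The forecaster judged the nitro group to pull density more strongly than the cyano group, and it thought that negative charge growing on C2 would be steadied by it. It expected the nitro member to have the lower barrier, and it expected a marked gap between the two.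

A convention has to be fixed before any energy is quoted: what follows is electronic energy at ωB97M-V/def2-TZVP on geometries from B3LYP-D3(BJ)/def2-SVP in the gas phase wherever nothing else is named, with each barrier counted from the separated molecules. On the order of the two barriers, the blind forecast that the nitro member would have the lower barrier holds: the barrier in electronic energy above the separated molecules at ωB97M-V/def2-TZVP//B3LYP-D3(BJ)/def2-SVP in the gas phase for the cyano member, 0.4 kcal/mol, is higher than that for the nitro member, -2.4 kcal/mol. The blind forecast of 4.0 kcal/mol for the gap by which the nitro member would lie below the other, both barriers taken in electronic energy above the separated molecules at ωB97M-V/def2-TZVP//B3LYP-D3(BJ)/def2-SVP in the gas phase, came out 1.2 kcal/mol too large, which counts as a hit. Stated from one member to the other, the barrier in electronic energy above the separated molecules at ωB97M-V/def2-TZVP//B3LYP-D3(BJ)/def2-SVP in the gas phase of the nitro member lies 2.8 kcal/mol below that of the cyano member.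

What has to be known next is how each saddle point looks, both being exo. The changed group stands on C2. The bond to ask about at once is C5-C2, and here the two members are about the same in the C5-C2 distance and the share of its change in bond order that C5-C2 has made, all at the transition state. How does it compare with its partner bond inside each member? In the optimised structures C4-C1 at the transition state of the cyano member, 2.25 Å, is shorter than C5-C2, 2.65 Å, and C4-C1 at the transition state of the nitro member, 2.30 Å, is shorter than C5-C2, 2.67 Å. That leaves C4-C1 across the pair: C4-C1 at the transition state of the nitro member, 2.30 Å, is longer than that bond at the transition state of the cyano member, 2.25 Å. A length alone says nothing on how much bonding is there, and a definition is needed: by bond order is meant the Wiberg bond order in the IAO basis, at B3LYP-D3(BJ)/def2-SVP. With that settled, the share of its change in bond order that C4-C1 has made at the transition state of the cyano member, 32%, is larger than that at the transition state of the nitro member, 26%. On the position along the path, the transition state is early in both members. Where does each step end? The calculation finds that the reaction energy in electronic energy between the separate, relaxed molecules of the two sides at ωB97M-V/def2-TZVP//B3LYP-D3(BJ)/def2-SVP in the gas phase for the nitro member, -63.6 kcal/mol, is lower than that for the cyano member, -60.0 kcal/mol. Does the order of the barriers depend on the better energy? At the geometry's own level, the barrier in electronic energy above the separated molecules at B3LYP-D3(BJ)/def2-SVP in the gas phase for the cyano member, -3.5 kcal/mol, is higher than that for the nitro member, -6.9 kcal/mol.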